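The reactant `C[C:4]1=[CH:2][C@H:1]2[C:8](=O)[O:11][C@@H:9]1[C:7](c1ccccc1)=[CH:10]2` is a bicycle with two bridgeheads, C1 and C9. Three bridges link them: C2 and C4, C10 and C7, and C8 and O11. C8 is a carbonyl carbon bonded to C1, and O11 is the ring oxygen bonded to C9. A methyl group stands on C4 and a phenyl group on C7, and both of these atoms are neighbours of C9.

What does the step do to this frame? The reaction as drawn is `C[C:4]1=[CH:2][C@H:1]2[C:8](=O)[O:11][C@@H:9]1[C:7](c1ccccc1)=[CH:10]2>>O=[C:8]=[O:11].C[c:4]1[cH:9][c:7](-c2ccccc2)[cH:10][cH:1][cH:2]1`. As drawn, from left to right, this step is a retro-Diels-Alder loss of carbon dioxide from the bicyclic adduct of a 2-pyrone and an alkyne. The bonds C1-C8 and C9-O11 break. C8, O11 and the carbonyl oxygen leave as carbon dioxide. C1, C2, C4, C9, C7 and C10 remain as the six-membered ring of `C[c:4]1[cH:2][cH:1][cH:10][c:7](-c2ccccc2)[cH:9]1`, with the methyl and phenyl groups still on C4 and C7.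

How much should that cost, and how much should it give back? The forecaster pictured a pericyclic loss of the bridge, with both bonds breaking together. It reasoned that the breaking bonds were already weakened. It argued that the carbonyl bridge would stabilize the developing charge. The phenyl and methyl groups should slightly stabilize the developing conjugated system and should lower the barrier a little. The forecaster concluded that gentle heating should be enough for this kind of fragmentation. The forecaster thought carbon dioxide an exceptionally stable fragment. It expected a strong release of energy from the new benzene ring as well.

How high is the barrier? What follows is electronic energy at ωB97M-V/def2-TZVP on geometries from B3LYP-D3(BJ)/def2-SVP in the gas phase wherever nothing else is named, with each barrier counted from the minimum at the reactant end of the path. The loss of carbon dioxide faces a barrier in electronic energy above the minimum at the reactant end of the path at ωB97M-V/def2-TZVP//B3LYP-D3(BJ)/def2-SVP in the gas phase that comes to 20.3 kcal/mol. The blind forecast of 26.0 kcal/mol for the barrier in electronic energy above the minimum at the reactant end of the path at ωB97M-V/def2-TZVP//B3LYP-D3(BJ)/def2-SVP in the gas phase was 5.7 kcal/mol too high.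

What does a change of method do to that climb on the same geometries? The barrier in electronic energy above the minimum at the reactant end of the path in the gas phase, always with the saddle point and the minima on both sides as optimised at B3LYP-D3(BJ)/def2-SVP, comes to 15.9 kcal/mol at B3LYP-D3(BJ)/def2-SVP, 13.8 kcal/mol at B3LYP-D3(BJ)/def2-TZVP, 18.7 kcal/mol at ωB97X-D/6-311+G(d,p), 21.0 kcal/mol at ωB97X-D/def2-SVP and 20.3 kcal/mol at ωB97M-V/def2-TZVP. Each of these can be set against the level that supplied the geometries. In electronic energy in the gas phase, the change from B3LYP-D3(BJ)/def2-SVP to B3LYP-D3(BJ)/def2-TZVP//B3LYP-D3(BJ)/def2-SVP lowers the barrier, counted from the minimum at the reactant end of the path, by 2.1 kcal/mol. On the other side, in electronic energy in the gas phase, the change from B3LYP-D3(BJ)/def2-SVP to ωB97X-D/6-311+G(d,p)//B3LYP-D3(BJ)/def2-SVP raises the barrier, counted from the minimum at the reactant end of the path, by 2.8 kcal/mol. Likewise, in electronic energy in the gas phase, the change from B3LYP-D3(BJ)/def2-SVP to ωB97X-D/def2-SVP//B3LYP-D3(BJ)/def2-SVP raises the barrier, counted from the minimum at the reactant end of the path, by 5.1 kcal/mol.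

Does a surrounding medium move the barrier? Going from the gas phase to a conductor-like polarizable continuum model of toluene at B3LYP-D3(BJ)/def2-SVP, in electronic energy, moves the barrier, counted from the minimum at the reactant end of the path, by 0.5 kcal/mol, which counts as about the same. Alongside it, going from the gas phase to the SMD (solvation model based on density) continuum model of toluene at B3LYP-D3(BJ)/def2-SVP, in electronic energy, moves the barrier, counted from the minimum at the reactant end of the path, by 0.5 kcal/mol, which counts as about the same. The second solvent comes next: going from the gas phase to a conductor-like polarizable continuum model of acetonitrile at B3LYP-D3(BJ)/def2-SVP, in electronic energy, moves the barrier, counted from the minimum at the reactant end of the path, by 1.0 kcal/mol, which counts as about the same. Finally, going from the gas phase to the SMD (solvation model based on density) continuum model of acetonitrile at B3LYP-D3(BJ)/def2-SVP, in electronic energy, moves the barrier, counted from the minimum at the reactant end of the path, by 0.8 kcal/mol, which counts as about the same.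

Where does the step lead? The path ends with a reaction energy in electronic energy between the minima at the two ends of the path at B3LYP-D3(BJ)/def2-SVP in the gas phase that comes to -50.9 kcal/mol. The step also shows a reaction energy in electronic energy between the minima at the two ends of the path at ωB97M-V/def2-TZVP//B3LYP-D3(BJ)/def2-SVP in the gas phase that comes to -45.9 kcal/mol. The blind forecast of -48.0 kcal/mol for the reaction energy in electronic energy between the minima at the two ends of the path at ωB97M-V/def2-TZVP//B3LYP-D3(BJ)/def2-SVP in the gas phase was 2.1 kcal/mol too low.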